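The reaction as drawn is `CS[C:7](=[S:2])[O:6][c:1]1cccc(F)c1>>CS[C:7]([S:2][c:1]1cccc(F)c1)=[O:6]`. On the left, C7 carries a methylsulfanyl group, a double bond to S2 and a single bond to O6, and O6 in turn bears the aryl ring at C1. That ring has a fluorine in the meta position relative to C1. On the right, the ring is attached to S2, while C7 keeps its methylsulfanyl group and carries O6 as a carbonyl oxygen. Read from the drawing, C1-S2 forms and C1-O6 breaks; in the same step, O6-C7 rises to a double bond and C7-S2 drops to a single bond. As drawn, from left to right, this step is a 1,3 shift of an aryl group from oxygen to sulfur in O-aryl thiono compounds.

The saddle point of this step and the minima on both sides were optimised at B3LYP-D3(BJ)/def2-SVP in gas phase; every other level named below is a single point on those geometries. How high is the barrier at the level of the optimisation? What does each of the other levels give, and what reaction energy belongs to each? Unless something else is named, barriers are counted from the reactant at its lowest located minimum and given in electronic energy, in the gas phase, at B3LYP-D3(BJ)/def2-SVP. The step costs a barrier of 40.0 kcal/mol in electronic energy above the reactant at its lowest located minimum at B3LYP-D3(BJ)/def2-SVP in the gas phase.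

The first single point brings a barrier of 39.5 kcal/mol in electronic energy above the reactant at its lowest located minimum at B3LYP/6-31G(d)//B3LYP-D3(BJ)/def2-SVP in the gas phase. The second gives a barrier of 39.2 kcal/mol in electronic energy above the reactant at its lowest located minimum at B3LYP-D3(BJ)/6-31G(d)//B3LYP-D3(BJ)/def2-SVP in the gas phase. A third yields a barrier of 37.6 kcal/mol in electronic energy above the reactant at its lowest located minimum at B3LYP-D3(BJ)/def2-TZVP//B3LYP-D3(BJ)/def2-SVP in the gas phase. Turning to another functional, the calculation arrives at a barrier of 45.0 kcal/mol in electronic energy above the reactant at its lowest located minimum at M06-2X/6-31G(d)//B3LYP-D3(BJ)/def2-SVP in the gas phase. The fifth single point gives a barrier of 44.0 kcal/mol in electronic energy above the reactant at its lowest located minimum at ωB97X-D/def2-SVP//B3LYP-D3(BJ)/def2-SVP in the gas phase.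

Now the reaction energies, with the levels in the same order. The level of the optimisation gives a reaction energy of -13.4 kcal/mol in electronic energy between the reactant and the product, each at its lowest located minimum at B3LYP-D3(BJ)/def2-SVP in the gas phase. Next stand a reaction energy of -12.9 kcal/mol in electronic energy between the reactant and the product, each at its lowest located minimum at B3LYP/6-31G(d)//B3LYP-D3(BJ)/def2-SVP in the gas phase and a reaction energy of -13.0 kcal/mol in electronic energy between the reactant and the product, each at its lowest located minimum at B3LYP-D3(BJ)/6-31G(d)//B3LYP-D3(BJ)/def2-SVP in the gas phase. Then comes a reaction energy of -15.7 kcal/mol in electronic energy between the reactant and the product, each at its lowest located minimum at B3LYP-D3(BJ)/def2-TZVP//B3LYP-D3(BJ)/def2-SVP in the gas phase. The remaining two are a reaction energy of -11.5 kcal/mol in electronic energy between the reactant and the product, each at its lowest located minimum at M06-2X/6-31G(d)//B3LYP-D3(BJ)/def2-SVP in the gas phase and a reaction energy of -13.1 kcal/mol in electronic energy between the reactant and the product, each at its lowest located minimum at ωB97X-D/def2-SVP//B3LYP-D3(BJ)/def2-SVP in the gas phase.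

What remains is each single point set against the level of the optimisation. For the first, in electronic energy in the gas phase, the change from B3LYP-D3(BJ)/def2-SVP to B3LYP/6-31G(d)//B3LYP-D3(BJ)/def2-SVP moves the barrier, counted from the reactant at its lowest located minimum, by 0.5 kcal/mol: the two values count as about the same. For the second, in electronic energy in the gas phase, the change from B3LYP-D3(BJ)/def2-SVP to B3LYP-D3(BJ)/6-31G(d)//B3LYP-D3(BJ)/def2-SVP moves the barrier, counted from the reactant at its lowest located minimum, by 0.8 kcal/mol: the two values count as about the same. For the third, in electronic energy in the gas phase, the change from B3LYP-D3(BJ)/def2-SVP to B3LYP-D3(BJ)/def2-TZVP//B3LYP-D3(BJ)/def2-SVP lowers the barrier, counted from the reactant at its lowest located minimum, by 2.4 kcal/mol. For the fourth, in electronic energy in the gas phase, the change from B3LYP-D3(BJ)/def2-SVP to M06-2X/6-31G(d)//B3LYP-D3(BJ)/def2-SVP raises the barrier, counted from the reactant at its lowest located minimum, by 5.0 kcal/mol. For the fifth, in electronic energy in the gas phase, the change from B3LYP-D3(BJ)/def2-SVP to ωB97X-D/def2-SVP//B3LYP-D3(BJ)/def2-SVP raises the barrier, counted from the reactant at its lowest located minimum, by 4.0 kcal/mol.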